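Let's start with what you can read off the drawing. Find the five-membered ring of `CN(C)C(=O)c1cccc(-[c:6]2[n:7][s:4][c:3](=O)[o:2]2)c1`. C6 carries a benzene ring, and that benzene ring bears a dimethylamide group at the meta position. C6 is also bonded to N7 and to O2. N7 is bonded to S4, and S4 is bonded to C3. C3 is bonded to O2, which completes the ring, and it also holds a carbonyl oxygen of its own. Here is the whole step, with its labels: `CN(C)C(=O)c1cccc(-[c:6]2[n:7][s:4][c:3](=O)[o:2]2)c1>>CN(C)C(=O)c1cccc([C:6]#[N+:7][S-:4])c1.O=[C:3]=[O:2]`. The step drawn here, read from left to right, is a loss of carbon dioxide from a 1,3,4-oxathiazol-2-one to a nitrile sulfide. Compare the two sides and you see that two bonds break, C6-O2 and S4-C3. On the right stand a nitrile sulfide on the same benzene ring and a molecule of carbon dioxide.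

What would one expect from the structures alone? The forecaster judged S4-C3 to be the weakest link in the ring. It reasoned that cleavage there would put negative charge on a soft sulfur atom. The forecaster thought C6-O2 would be the stiffer bond. S4-C3 should therefore stretch ahead of C6-O2, and C6-O2 should finish breaking past the saddle point. The forecaster expected one stage because it thought the two cleavages would be coupled through the developing carbon dioxide. The transition state should sit midway. The forecaster also judged the height of the barrier from the heating it thought this ring would need.

Now walk the path. Energies are given in electronic energy at B3LYP-D3(BJ)/def2-SVP in the gas phase, unless something else is named, and a barrier is counted from the minimum at the reactant end of the path. The bond orders are of Wiberg's kind, in the IAO basis. Keep your eye on C6-O2 and S4-C3. At 1% of the stretch of the path in which the bonds change the electronic energy at B3LYP-D3(BJ)/def2-SVP in the gas phase is 6.3 kcal/mol above the minimum at the reactant end of the path, with C6-O2 at 1.45 Å (bond order 0.96), S4-C3 at 1.84 Å (0.99).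

Where does the transition state lie? The transition state lies at 47% of the stretch of the path in which the bonds change. The blind forecast that the transition state would be central does not hold: the two breaking bonds have made 61% of their change in bond order at the transition state, on average: by that measure (under 40% early, over 60% late) it is late; where it lies on the way, in per cent of the stretch, is another measure.

How high is the barrier? The calculation gives a barrier of 40.6 kcal/mol in electronic energy above the minimum at the reactant end of the path at ωB97M-V/def2-TZVP//B3LYP-D3(BJ)/def2-SVP in the gas phase. Beside that stands a barrier of 33.4 kcal/mol in electronic energy above the minimum at the reactant end of the path at B3LYP-D3(BJ)/def2-SVP in the gas phase. The blind forecast of 33.0 kcal/mol for the barrier in electronic energy above the minimum at the reactant end of the path at B3LYP-D3(BJ)/def2-SVP in the gas phase was 0.4 kcal/mol too low, which counts as a hit.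

Do C6-O2 and S4-C3 change together or one after the other? The blind forecast that S4-C3 would change before C6-O2 along the path does not hold: along the path S4-C3 lags behind C6-O2. C6-O2 reaches half of its change at 31% of the stretch of the path in which the bonds change, and S4-C3 reaches half of its change at 49% of that stretch. At the transition state, C6-O2 is further along than S4-C3.

And how many stages does the path run in? The blind forecast that the path would run in one stage holds: the path runs in one stage.

Look again at C6-O2 and S4-C3. At 76% of the stretch of the path in which the bonds change the electronic energy at B3LYP-D3(BJ)/def2-SVP in the gas phase is 26.3 kcal/mol above the minimum at the reactant end of the path, with C6-O2 at 2.34 Å (bond order 0.06), S4-C3 at 2.45 Å (0.25). The point at 76% of that stretch is not the path's end: its energy stands 18.3 kcal/mol above the minimum at the product end of the path. The step as a whole comes to a reaction energy of 8.0 kcal/mol in electronic energy between the minima at the two ends of the path at B3LYP-D3(BJ)/def2-SVP in the gas phase. On the same geometries the more reliable ωB97M-V/def2-TZVP gives this step a reaction energy of +17.3 kcal/mol.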